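Student: How does the azide group on this ring get from an open chain to a closed ring, and what does that cost?

Tutor: Start with the bonds that have to be made and broken in `CCOC(=O)c1cc[c:9]([N:6]=[N+:5]=[N-:2])[n:4]c1>>CCOC(=O)c1cc[c:9]2[n:6][n:5][n:2][n:4]2c1`. N4-N2 has to form, and that is the one new bond. Two further bonds stay in place and change only in their order, and for those we need a measure: by bond order is meant the Wiberg bond order in the IAO basis, by charge the IAO charge. In those terms C9-N6 goes up in order and N5-N2 goes down.

As drawn, from left to right, this step is an azide-tetrazole ring closure.

Now read the structures slowly, atom by atom. The reactant has one six-membered ring, made of five carbons and one nitrogen, and an ethyl ester group is attached to one of its carbons. That group appears unchanged on both sides of the arrow, and none of its bonds is among those that change. The ring nitrogen is N4. Next to it stands C9, and C9 carries the azide chain: N6 bound to C9, then N5 in the middle, then N2 at the free end. As drawn, N5 has a formal positive charge and N2 a formal negative charge. The product has a second ring, a five-membered one of four nitrogens and one carbon, which shares an edge with the six-membered ring. The atoms of that new ring are C9, N6, N5, N2 and N4, with N4 joined to N2. In the product as drawn, no atom carries a formal charge.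

That leaves some open questions. How many stages does the path have? How high is the barrier? Where, along the stretch in which the bonds change, does the transition state lie? How far has N4-N2 come at each place we stop?

Let us walk along the path from the reactant end. Unless something else is named, an energy here is an electronic energy at B3LYP-D3(BJ)/def2-SVP in the gas phase, and a barrier is counted from the minimum at the reactant end of the path. The path has a single stage.

The pair to watch is N4 and N2, the ring nitrogen and the free end of the chain. Stop at one place on the path with those two atoms in view: at 24% of the stretch of the path in which the bonds change the electronic energy at B3LYP-D3(BJ)/def2-SVP in the gas phase is 18.6 kcal/mol above the minimum at the reactant end of the path, with N4-N2 at 2.22 Å (bond order 0.22).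

Next, go on to the top of the path. How high is it? The calculation gives a barrier in electronic energy above the minimum at the reactant end of the path at B3LYP-D3(BJ)/def2-SVP in the gas phase that comes to 20.5 kcal/mol. Beside it stands a barrier in electronic energy above the minimum at the reactant end of the path at ωB97M-V/def2-TZVP//B3LYP-D3(BJ)/def2-SVP in the gas phase that comes to 20.1 kcal/mol.

Where does that top lie? The transition state comes at 48% of the stretch of the path in which the bonds change. Judged by how far the bond changes have come, the transition state is early.

Now return to the new bond. At which place on the stretch has N4-N2 come halfway? N4-N2 is half changed at 60% of the stretch of the path in which the bonds change.

Look at N4 and N2 once more, near the close of the stretch. At 98% of the stretch of the path in which the bonds change the electronic energy at B3LYP-D3(BJ)/def2-SVP in the gas phase is 6.3 kcal/mol above the minimum at the reactant end of the path, with N4-N2 at 1.43 Å (bond order 1.09). At 98% of that stretch the path is not yet at its end: the energy there lies 4.2 kcal/mol above the minimum at the product end of the path. The calculation finds a 2.1 kcal/mol reaction energy in electronic energy between the minima at the two ends of the path at B3LYP-D3(BJ)/def2-SVP in the gas phase. With the geometries unchanged, a better level, ωB97M-V/def2-TZVP, gives this step a reaction energy of -3.6 kcal/mol. In electronic energy the step is therefore downhill, not uphill.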